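The forecaster had the drawn structures and the step itself in front of it: `CC(C)c1ccc(/[N:8]=[CH:3]/[C:6](C)=[N+:5]=[N-:4])cc1>>CC(C)c1ccc(-[n:8]2[cH:3][c:6](C)[n:5][n:4]2)cc1`. The step drawn here, read from left to right, is a ring closure of an alpha-diazoimine to a 1,2,3-triazole. It also knew which bonds change, the level and the medium. It had no energy, no distance and no other number of the calculation.

What can be read off the drawing? The chain runs from N8 through C3, C6 and N5 to the terminal diazo nitrogen N4. The methyl group stands on C6, and N8 carries an aryl ring with an isopropyl group in the para position. N8-N4 is the one bond that forms, and it closes a five-membered ring with the aryl group left on N8. No bond breaks.

How easy should the closure be? The forecaster pictured a pericyclic closure with the pi electrons moving along the chain. The forecaster judged the chain well preorganised for that motion. It expected the finished ring to bring strong stabilisation. It reasoned that the step should run strongly downhill. The forecaster concluded that the barrier should be easy to pass.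

Where should the transition state lie? The forecaster argued that a downhill closure in one motion should reach its transition state with the ring only partly formed. It concluded that the transition state should be early. The new N8-N4 bond should still be long there, and it should stay clearly longer than the bond in the finished ring. The forecaster guessed one figure for the barrier and one for that distance.

The energy of the step comes in now. Unless something else is named, an energy here is an electronic energy at ωB97M-V/def2-TZVP on geometries from B3LYP-D3(BJ)/def2-SVP in the gas phase, and a barrier is counted from the minimum at the reactant end of the path. For the climb to the saddle point, the calculation gives an 8.9 kcal/mol barrier in electronic energy above the minimum at the reactant end of the path at ωB97M-V/def2-TZVP//B3LYP-D3(BJ)/def2-SVP in the gas phase. The blind forecast of 14.0 kcal/mol for the barrier in electronic energy above the minimum at the reactant end of the path at ωB97M-V/def2-TZVP//B3LYP-D3(BJ)/def2-SVP in the gas phase was 5.1 kcal/mol too high.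

What lies beyond the saddle point? The step comes out with a -26.6 kcal/mol reaction energy in electronic energy between the minima at the two ends of the path at ωB97M-V/def2-TZVP//B3LYP-D3(BJ)/def2-SVP in the gas phase. The path has a single stage.

The forming bond is the next question. Between the two nitrogens the optimised structure has an N8-N4 distance of 2.31 Å at the transition state. The forecast of 2.05 Å for N8-N4 was 0.26 Å too short. The closed ring then has an N8-N4 distance of 1.35 Å at the product end of the path.

What of the charges on these two nitrogens? Bond orders are Wiberg bond orders in the IAO basis and charges are IAO charges, at B3LYP-D3(BJ)/def2-SVP. The calculation starts with N8 with a charge of -0.30 e at the reactant end of the path and arrives at N8 with a charge of -0.27 e at the transition state. Alongside stand N4 with a charge of -0.08 e at the reactant end of the path and N4 with a charge of -0.04 e at the transition state.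

How far have the bonds come? The new bond stands at an N8-N4 bond order of 0.29, and N8-N4 has made 19% of its change in bond order. The bonds of the chain stand at a C3-C6 bond order of 1.22, an N8-C3 bond order of 1.64 and an N5-N4 bond order of 2.23. The blind forecast that the transition state would be early holds: the transition state is early.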